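The thiophene ring, the methoxyphenyl carboxamide arm and the trifluoroacetyl group all keep their bonds on both sides of this step, and the two ends share one drawing: `C(Nc1ccc(cc1)OC)(=O)[c:5]1ccs[c:2]1[NH:6][C:1]([C:3](F)([F:4])F)=[O:7]`. No bond forms or breaks: this is a turn around the bond from carbon to nitrogen of an N-aryl amide. The moving part is C1-N6, which joins the carbonyl carbon C1 to N6, the nitrogen that carries H6 and the thiophene carbon C2. Before the turn H6 stands on the side of O7, and after the turn C2 does. Both geometries and energies were taken from OrbMol v2 (a neural network potential).

The forecast was made with the drawing, the kind of step and a note on the starting form in hand, and no number. The forecaster read H6 as lying beside O7 at the start, which left C2 facing the trifluoromethyl group, the less favoured amide geometry, with the thiophene ring forced out of the amide plane and its conjugation weakened. Rotation about C1-N6 was taken to bring C2 beside O7 and give the ordinary secondary amide, flat and well stabilised, with H6 pointing at the neighbouring carboxamide oxygen in a hydrogen-bonded ring and O7 resting near the ring sulfur. The start, it reasoned, kept at best a weaker, twisted hydrogen bond while paying for the clash and for dipole repulsion between O7 and the ring (this last a mistake, as O7 points away from the thiophene ring in that form), and the step was accordingly judged clearly downhill. The barrier was traced to breaking the donation of the nitrogen lone pair into the carbonyl, a donation that the withdrawing trifluoromethyl group strengthened and the aryl group contested, with the gas phase offering no help to any charge-separated form. Counted from the more stable end, the climb looked substantial, and the forecaster took off the downhill drop and a further small head start for the strained form. At the saddle the nitrogen was pictured as pyramidalising while C1-N6 lost its double-bond character and stretched.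

The zero is the first minimum, with gas-phase electronic energy. The turn demands a climb of 11.1 kcal/mol to the saddle point. The path started from a single starting conformer. The second minimum sits 9.7 kcal/mol below the first, leaving a return barrier of 20.8 kcal/mol.

At the saddle point C1-N6 measures 1.42 Å; it is 1.36 Å before the turn and 1.35 Å after the turn. C1-O7 is 1.20 Å before the turn, 1.19 Å at the saddle and 1.21 Å after the turn. The sum of the three bond angles at N6 reads about 340° at the saddle point, against 357° before the turn and 360° after the turn. At the transition state the torsion O7-C1-N6-H6 comes to 61°; it is about 15° before the turn and about 180° after the turn. The dihedral angle O7-C1-N6-C2 reads -69° at the saddle point, against about 175° before the turn and about 0° after the turn. At the saddle point both groups on N6 lean toward O7, one on each face of the carbonyl plane. Only one of the two ways over the top was followed. The group joined through C2-N6 turns as well: the departure from flat about C2-N6 reads about 35° in the transition state, against about 45° before the turn and about 0° after the turn. A turn about C1-C3 comes with the motion: the torsion N6-C1-C3-F4 is about 170° before the turn, 61° at the saddle and about -10° after the turn. OrbMol v2 approximates ωB97M-V/def2-TZVPD.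

The three verdicts follow. On end minus start the forecaster said -7.0 kcal/mol, which is 2.7 kcal/mol too high. For the barrier the forecast came to 10.0 kcal/mol, 1.1 kcal/mol too low. On the axis at the transition state the forecaster said 1.43 Å, which is 0.01 Å too long.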